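The bonds to be made and broken are read from the labelled reaction `CC(C)(C)C[CH2:7][c:8]1[n:3][o:4][c:2](=O)[o:9]1>>CC(C)(C)C[CH2:7][N:3]=[C:8]=[O:9].O=[C:2]=[O:4]`. The step drawn here, read from left to right, is a loss of carbon dioxide from a dioxazolone to an isocyanate (the Lossen type). On the left stands one molecule, `CC(C)(C)C[CH2:7][c:8]1[n:3][o:4][c:2](=O)[o:9]1`, a dioxazolone whose ring has five atoms. Going round it, C8 is bonded to N3, N3 to O4, O4 to C2, C2 to O9 and O9 back to C8. C2 also carries a carbonyl oxygen outside the ring, and C8 carries the side chain through C7. That chain is the methylene carbon C7, a second methylene and a tert-butyl group at its end. On the right stand two molecules: the isocyanate `CC(C)(C)C[CH2:7][N:3]=[C:8]=[O:9]`, which holds the same side chain with C8 between N3 and O9, and carbon dioxide `O=[C:2]=[O:4]`, built from C2, O4 and the carbonyl oxygen. One new bond appears: C7-N3 forms. Three bonds are gone: C7-C8 breaks, N3-O4 breaks and C2-O9 breaks. C7 passes from C8 to N3, and the side chain goes with it. C8-O9 rises to a double bond, and O4-C2 rises to a double bond. By reaction energy is meant the difference between the separate, relaxed molecules of the two sides; both levels are run on one set of geometries, from B3LYP-D3(BJ)/def2-SVP; electronic energies in the gas phase are used throughout. This step's reaction energy is -38.0 kcal/mol at B3LYP-D3(BJ)/def2-SVP and -42.2 kcal/mol at B3LYP-D3(BJ)/def2-TZVP, a shift of -4.2 kcal/mol. Over 256 counted steps of this class, the shift has a median of -3.9 kcal/mol, eight of ten from -4.5 kcal/mol to -3.5 kcal/mol; this step, one of those counted, lies inside that span. For a further step in this class, the class's rule gives that step's reaction energy at B3LYP-D3(BJ)/def2-TZVP as the one at B3LYP-D3(BJ)/def2-SVP less 3.9 kcal/mol, with a margin of 0.6 kcal/mol (how far that span reaches from its median); the margin tells how well the one level can stand in for the other in this class, not how accurate either is. This step by the rule: -38.0 kcal/mol less 3.9 kcal/mol comes to -41.9 kcal/mol; the value computed at B3LYP-D3(BJ)/def2-TZVP is -42.2 kcal/mol; the two values lie 0.3 kcal/mol apart, inside the margin.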